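Notes to self, starting at the reactant end of the path, where every bond still stands as drawn and the two molecules are separate. The whole change as drawn is `c1ccc([CH:4]=[N+:2]=[N-:6])cc1.C[C:7]1=[CH:5]C1>>C[C@@:7]12C[C@@H:5]1[C@@H:4](c1ccccc1)[N:2]=[N:6]2`. The step drawn here, read from left to right, is a 1,3-dipolar cycloaddition of a diazo compound to an alkene.

Now the partners, one at a time. The diazo compound is `c1ccc([CH:4]=[N+:2]=[N-:6])cc1`. Its three reacting atoms run in a chain: C4, N2, N6. C4 is a carbon bearing one hydrogen and a phenyl group, and it is doubly bonded to N2. N2 is the central nitrogen, with a formal plus charge, and it is doubly bonded to N6. N6 is the terminal nitrogen, with a formal minus charge, and it carries no other group. The phenyl ring is attached directly to a reacting atom, C4.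

The alkene is `C[C:7]1=[CH:5]C1`, a three-membered carbon ring with its double bond inside the ring, between C5 and C7. C7 bears a methyl group and C5 bears a hydrogen. The third ring atom is an unlabelled methylene carbon joined to both of them. The two alkene carbons therefore differ as drawn: one is methyl-substituted, the other is not.

Next, match the ends using the product, `C[C@@:7]12C[C@@H:5]1[C@@H:4](c1ccccc1)[N:2]=[N:6]2`. C4 is now joined to C5, and N6 is joined to C7. The hydrogen-bearing alkene carbon ends up on the phenyl-bearing carbon, and the methyl-bearing alkene carbon ends up on the terminal nitrogen. Two bonds form: C4-C5 and N6-C7. C4-N2 drops to a single bond, and C5-C7 drops to a single bond. N6-N2 is drawn double on both sides of the arrow. The formal charges on N2 and N6 are gone in the product.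

The product has a five-membered ring made of C4, N2, N6, C7 and C5. The three-membered ring is still there and shares the C5-C7 bond with it. C4 keeps its phenyl group and hydrogen, C5 its hydrogen, C7 its methyl group, and all three carbons are stereocentres as drawn.

At the saddle point these same reacting atoms form a ring of five atoms, and its two open gaps are C4-C5 and N6-C7. How far along the path do those two forming bonds stand there?

At B3LYP-D3(BJ)/def2-SVP in the gas phase: electronic energies, counted from the complex of the two partners; a bond's progress is the share made of its change in Wiberg bond order between the path's two ends. 13.7 kcal/mol is the barrier, -47.7 kcal/mol the reaction energy. The saddle point has C4-C5 at 2.30 Å (bond order 0.27) and N6-C7 at 2.35 Å (bond order 0.23). There the two forming bonds have come 25% of their way on the mean; in its class, 657 steps computed alike, the median is 34% and eight of ten lie between 27% and 39%: this step lies under the lower end of that span. Up to a reaction energy of -23.3 kcal/mol, their median, these steps make up the more downhill half, with saddle points at a median of 32%; the other half at 37%: in this class the bonds have come less far at the saddle points of the more downhill steps; this step is of the more downhill half. Its class beside two others computed alike, in the order of their median reaction energies; each gives that median and the median of how far the bonds have come at the saddle points: a 1,3-dipolar cycloaddition of an azimine to an alkyne, 158 steps: -51.5 kcal/mol, 30%; this step's class, 657 steps: -23.3 kcal/mol, 34%; an ester pyrolysis (syn elimination of an acid from a carboxylic or carbonic ester), 54 steps: +9.6 kcal/mol, 53%. In this step's class the bonds have come within 7 points of the class's median in eight of ten or more of the steps: so much to allow for on a next step of the class; less far the more downhill that next step is. For steps of this kind the more reliable ωB97M-V/def2-TZVP puts the reaction energy about 8 kcal/mol lower than B3LYP-D3(BJ)/def2-SVP does, which would make it about -56 kcal/mol for this step. At ωB97M-V/def2-TZVP the median reaction energy for this step's class would be about -31 kcal/mol in place of -23.3 kcal/mol.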